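`[F:1][C:5][F:2].CC(C)(c1ccc(C#N)cc1)[C:7]#[CH:4]>>CC(C)(c1ccc(C#N)cc1)[C:7]1=[CH:4][C:5]1([F:1])[F:2]`

`[F:1][C:5][F:2].CC(C)(c1cccc(F)c1)[C:7]#[CH:4]>>CC(C)(c1cccc(F)c1)[C:7]1=[CH:4][C:5]1([F:1])[F:2]`

Each of the two reactions drawn here, read from left to right, is an addition of a singlet carbene to an alkyne (a cyclopropene forms).

The single change between the two structures lies on the benzene ring of the alkyne: the 4-cyanophenyl member carries a cyano group at the para position of that ring, and the 3-fluorophenyl member carries a fluorine atom at a meta position. The rest of the drawing is the same in both members. The carbene is difluorocarbene, a two-coordinate carbon, C5, that bears F1 and F2. The alkyne is terminal: C4 carries a hydrogen atom, and C7, joined to C4 by the triple bond, carries a quaternary carbon. This quaternary carbon bears two methyl groups and the substituted benzene ring. The changed group therefore stands on neither alkyne carbon and on no atom next to one: the quaternary carbon and the ring carbon bonded to it both lie between C7 and the ring position that holds the group. In both reactions, C5-C4 forms and C5-C7 forms. C4-C7, a triple bond in the alkyne, is a double bond in the product. No bond breaks in the drawing. F1 and F2 remain on C5, and the hydrogen atom remains on C4. Each product is a cyclopropene, with a three-membered ring of carbon atoms. The ring atoms are C4, C5 and C7, and the quaternary carbon with its substituted benzene ring hangs from C7.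

All barriers here come from one level, B3LYP-D3(BJ)/def2-SVP, in the gas phase; gaps of 1.0 kcal/mol or less are left uncalled; the two barriers have the same kind of zero: the separated molecules; no structure is optimised anew for the other kind of energy: geometries and harmonic frequencies are those of B3LYP-D3(BJ)/def2-SVP; for the free energies every molecule counts as an ideal gas at 1 atm and 298.15 K; at the saddle point the two molecules move as one: of two molecules' translation and rotation only one molecule's is left, and the free energy counts that loss where the electronic energy does not.

In electronic energy, the 4-cyanophenyl member has a barrier of 3.7 kcal/mol and the 3-fluorophenyl member one of 5.7 kcal/mol; the 4-cyanophenyl member's is the lower by 2.0 kcal/mol.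

The 4-cyanophenyl member comes to a barrier of 16.0 kcal/mol in free energy, the 3-fluorophenyl member to one of 17.5 kcal/mol; the 4-cyanophenyl member's is the lower by 1.5 kcal/mol.

From electronic energy to free energy the 4-cyanophenyl member's barrier moves by +12.3 kcal/mol and the 3-fluorophenyl member's by +11.8 kcal/mol; the 3-fluorophenyl member's barrier less the 4-cyanophenyl member's makes a gap of +2.0 kcal/mol before the change and of +1.5 kcal/mol after, a move of 0.5 kcal/mol.

Across 79 counted pairs of 36 reactions in this class, a barrier's move has a median size of 11.8 kcal/mol, a gap's move one of 0.2 kcal/mol, and eight of ten gaps move by no more than 0.5 kcal/mol; 33 of the pairs have a gap that is called in electronic energy: in free energy the order is kept in 30 of these, turned round in none and too close to call in 3; this pair is among those counted.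

With a further pair of the class in view, carry the gap over from electronic energy to free energy unchanged and allow 0.5 kcal/mol, which covers eight cases of ten; the barriers themselves move at least twice as far: 11.8 kcal/mol in the median against 0.2 kcal/mol; none of these numbers says how accurate the harmonic treatment is.

This pair's gap moves by 0.5 kcal/mol, within the allowance of 0.5 kcal/mol; and the order stands: the lower barrier is the 4-cyanophenyl member's in electronic energy and in free energy.

How often such an estimate holds was counted on some computed cases of the class; for further cases it may hold less often.

Outside that comparison, on the same geometries, the more reliable ωB97M-V/def2-TZVP gives electronic barriers of 11.0 kcal/mol for the 4-cyanophenyl member and 12.3 kcal/mol for the 3-fluorophenyl member.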